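`[Cl:9][C:5][Cl:1].CC(C)(C(F)(F)F)[C:3]#[CH:6]>>CC(C)(C(F)(F)F)[C:3]1=[CH:6][C:5]1([Cl:9])[Cl:1]`

`[Cl:9][C:5][Cl:1].COC(=O)OC(C)(C)[C:3]#[CH:6]>>COC(=O)OC(C)(C)[C:3]1=[CH:6][C:5]1([Cl:9])[Cl:1]`

The two reactions shown share their class: either one, taken from left to right as drawn, is an addition of a singlet carbene to an alkyne (a cyclopropene forms).

The single change between the two structures is one group: the trifluoromethyl member has a trifluoromethyl group where the methoxycarbonyloxy member has a methoxycarbonyloxy group. The left-hand side of each reaction holds two separate molecules. One is the carbene, whose carbon C5 bears Cl9 and Cl1. The other is a terminal alkyne, with hydrogen on C6 and, on C3, a carbon bearing two methyl groups and the changed group. The right-hand side of each reaction holds one molecule, a cyclopropene whose ring consists of C3, C6 and C5. Two bonds form, in both members alike: C5-C6 and C5-C3. The bond between C6 and C3 is triple on the left-hand side and double on the right-hand side. The changed group stands on the carbon next to C3, on both sides of each reaction, and in the product that carbon lies outside the ring. In the trifluoromethyl member it is bonded to the group's carbon, in the methoxycarbonyloxy member to the group's oxygen.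

The four numbers rest on the structures optimised at B3LYP-D3(BJ)/def2-SVP; only the level changes; the reaction energies stay electronic and in the gas phase; lower means further towards the negative; at 1.0 kcal/mol or less apart, two reaction energies are too close to call; right-hand side less left-hand side, taken between the separate, relaxed molecules of the two sides: that is either member's reaction energy.

The trifluoromethyl member has a reaction energy of -74.4 kcal/mol at B3LYP-D3(BJ)/def2-SVP, the methoxycarbonyloxy member one of -75.6 kcal/mol: the methoxycarbonyloxy member is lower in reaction energy by 1.2 kcal/mol.

At ωB97M-V/def2-TZVP the trifluoromethyl member shows a reaction energy of -68.4 kcal/mol, the methoxycarbonyloxy member one of -69.2 kcal/mol; the two differ by 0.8 kcal/mol: too close to call.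

Subtracting the trifluoromethyl member's reaction energy from the methoxycarbonyloxy member's gives the energy of a formal exchange: the methoxycarbonyloxy member's reaction forwards, the trifluoromethyl member's backwards.

The shifts from B3LYP-D3(BJ)/def2-SVP to ωB97M-V/def2-TZVP are +6.0 kcal/mol (the trifluoromethyl member) and +6.4 kcal/mol (the methoxycarbonyloxy member); the difference reads -1.2 kcal/mol at B3LYP-D3(BJ)/def2-SVP and -0.8 kcal/mol at ωB97M-V/def2-TZVP and so changes by 0.4 kcal/mol.

Within the class (249 counted pairs from 147 reactions), one reaction energy shifts by 6.3 kcal/mol and a pair's difference by 0.3 kcal/mol (median sizes); in eight pairs out of ten the difference changes by 0.8 kcal/mol at most; of 101 pairs with a lower member at B3LYP-D3(BJ)/def2-SVP, that member is still the lower at ωB97M-V/def2-TZVP in 72, the other one in none, and the call is too close in 29; this pair is one of the pairs counted for the class.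

For a pair of the class that was not counted, take the difference as it stands at B3LYP-D3(BJ)/def2-SVP and use that value at ωB97M-V/def2-TZVP: eight pairs out of ten stay within 0.8 kcal/mol; the ranking is kept in 72 of 101 ranked pairs; a difference changes by 0.3 kcal/mol in the median, a reaction energy on its own shifts by 6.3 kcal/mol: at least twice as much; agreement between the two settings is counted; the accuracy of either level is a separate matter.

The rule, applied to this pair, misses by 0.4 kcal/mol, within the 0.8 kcal/mol allowed; the ranking that can be given at B3LYP-D3(BJ)/def2-SVP, with the methoxycarbonyloxy member lower, is too close to call at ωB97M-V/def2-TZVP.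

How often such an estimate holds was counted on some computed cases of the class; for further cases it may hold less often.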